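The reaction as drawn holds an acetyl group on one reacting carbon, and a methyl group and a hydroxymethyl group on the other two: `CC(=O)[CH:8]=[N+:2]=[N-:6].C/[CH:9]=[CH:1]/CO>>CC(=O)[C@H:8]1[N:2]=[N:6][C@H:9](C)[C@H:1]1CO`.

As drawn, from left to right, this step is a 1,3-dipolar cycloaddition of a diazo compound to an alkene.

What is the diazo compound made of? Its chain of three reacting atoms runs C8, N2, N6. C8 bears one hydrogen and the acetyl group, whose carbonyl carbon is bonded directly to C8, and C8 is doubly bonded to N2. N2 is the central atom and carries the formal positive charge. N6 is the terminal atom, bears no substituent and carries the formal negative charge. The two charges cancel, and the molecule is neutral overall.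

What is the alkene made of? Its double bond joins C9 and C1. C9 bears one hydrogen and the methyl group. C1 bears one hydrogen and the hydroxymethyl group. These two groups are drawn trans across the double bond.

Which atoms meet? C8-C1 forms, joining the carbon that bears the acetyl group to the carbon that bears the hydroxymethyl group. N6-C9 forms, joining the terminal nitrogen to the carbon that bears the methyl group. These are the two new bonds.

What becomes of the drawn double bonds at the carbons? C8-N2 drops to a single bond. C1-C9 drops to a single bond.

What is new in the product? A ring of five atoms closes through C8, N2, N6, C9 and C1. N2 and N6 carry no formal charge and bear no substituent. C8 now bears the acetyl group, C9 the methyl group and C1 the hydroxymethyl group, each with one hydrogen, and all three carbons are drawn as stereocentres.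

B3LYP-D3(BJ)/def2-SVP for energies, geometries and harmonic frequencies alike, ideal gases at 298.15 K and 1 atm each; in this class two molecules meet at the saddle point, and barriers count from the separated molecules. A Gibbs free energy of activation adds to the electronic barrier the changes in zero-point energy, thermal enthalpy and, times minus the temperature, entropy. 14.8 kcal/mol in electronic energy, 29.4 kcal/mol in free energy: a correction of +14.6 kcal/mol. The entropy term alone comes to +13.8 kcal/mol: at the saddle point two molecules move as one unit, and free motion has turned into vibration. 641 reactions of the class are counted: their median correction is +14.4 kcal/mol, and four of five run from +13.4 kcal/mol to +15.5 kcal/mol; here it lies inside that range. Adding 14.4 kcal/mol to the electronic barrier of each of these reactions gave the one in free energy to within 1.1 kcal/mol in at least four cases in five: the margin to keep. 14.8 kcal/mol plus 14.4 kcal/mol makes 29.2 kcal/mol; computed: 29.4 kcal/mol; the gap, 0.2 kcal/mol, lies inside the margin.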